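The forecaster saw two drawn molecules, the product, the list of bonds that change, and the method to be used; it saw no geometry, no energy and no charge. The structures themselves are quickly read: partner A is `C[NH:1][C:7]#N`, which bears N1 and C7, and partner B is `C/[CH:8]=[CH:6]\N`, which bears C6 and C8. In partner A the nitrogen N1 carries a methyl group and a hydrogen and is joined to the cyano carbon C7. In partner B the carbon C6 carries the amino group and C8 carries a methyl group. The product is `C[NH:1][CH:6](N)[CH:8](C)[C:7]#N`. To reach it, C7-C8 forms, N1-C6 forms and N1-C7 breaks, while C6-C8 drops to a single bond. The cyano group is thus handed to C8 and the methylamino group to C6. The reacting atoms N1, C7, C8 and C6 form a ring of four atoms at the transition state.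

From this the forecaster reasoned as follows. It pictured the exchange as a single event in which a single bond is passed across a double bond. Such a four-membered arrangement should be electronically unfavourable under thermal conditions, so the barrier was expected to lie above that of an ordinary polar addition. The forecaster argued that the amino group on C6 would push electron density toward C8. It reasoned that C8 would be the nucleophilic end and that C7 would be the electrophilic site of the other molecule. The carbon-carbon bond should therefore be made sooner, with positive character expected at C6. The nitrogen N1 would then close onto C6 from a greater distance. With one new bond advanced and the other behind, the forecaster judged that the transition state would be central.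

The optimised saddle point is characterised by a single imaginary frequency of 346i cm-1. Geometry comes next, beginning with the carbon-carbon contact, for which the calculation finds a C7-C8 distance of 1.61 Å at the transition state; the same bond reaches a C7-C8 distance of 1.47 Å at the product end of the path. The blind forecast of 1.98 Å for C7-C8 at the transition state came out 0.37 Å too long. At the other corner of the ring the structure has an N1-C6 distance of 2.13 Å. On this distance, the forecast of 2.30 Å for N1-C6 came out 0.17 Å too long. The bond that must be given up shows an N1-C7 distance of 1.53 Å, against an N1-C7 distance of 1.33 Å at the reactant end of the path.

How far each bond has come is a matter of bond orders, and the charges are IAO charges and the bond orders are of Wiberg's kind, in the IAO basis, at B3LYP-D3(BJ)/def2-SVP. In these terms C7-C8 has made 76% of its change in bond order at the transition state, whereas N1-C6 has made 35% of its change in bond order and N1-C7 has made 34% of its change in bond order. Averaging over the ring, the three forming and breaking bonds have made 49% of their change in bond order on average. As to where the saddle point lies between the two ends, the blind forecast that the transition state would be central holds: this is a central transition state. Electron flow between the two molecules can be stated as well: partner B has given up 0.37 e of charge at the transition state.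

The remaining question is the height of the saddle point. For the energies, what follows is electronic energy at ωB97M-V/def2-TZVP on geometries from B3LYP-D3(BJ)/def2-SVP in the gas phase wherever nothing else is named, with each barrier counted from the separated molecules. Two other functionals serve as a frame: the optimisation method itself yields a barrier of 36.6 kcal/mol in electronic energy above the separated molecules at B3LYP-D3(BJ)/def2-SVP in the gas phase. A second single-point treatment leads to a barrier of 43.9 kcal/mol in electronic energy above the separated molecules at M06-2X/def2-TZVP//B3LYP-D3(BJ)/def2-SVP in the gas phase. The reference method returns a barrier of 41.8 kcal/mol in electronic energy above the separated molecules at ωB97M-V/def2-TZVP//B3LYP-D3(BJ)/def2-SVP in the gas phase. The blind forecast of 45.0 kcal/mol for the barrier in electronic energy above the separated molecules at ωB97M-V/def2-TZVP//B3LYP-D3(BJ)/def2-SVP in the gas phase came out 3.2 kcal/mol too high.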